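`O[CH2:1][OH:7].[H]/[N:9]=[N:6]/C`

Six atoms make up the ring in which everything happens: C1, H1, N6, N9, H7 and O7. It closes when `O[CH2:1][OH:7]` and `[H]/[N:9]=[N:6]/C` lie side by side. C1 and O7 belong to the diol, and each of them carries one of the two hydrogen atoms that will move. N6 and N9 are the two ends of the nitrogen-nitrogen double bond; N6 bears the methyl group and N9 a hydrogen atom of its own.

What has to happen can be read from the products, `O[CH:1]=[O:7]` and `C[NH:6][NH2:9]`. C1-H1 breaks and H1-N6 forms, which carries one hydrogen atom from carbon to nitrogen. O7-H7 breaks and H7-N9 forms, which carries the other from oxygen to nitrogen. C1-O7 rises to a double bond. N6-N9 drops to a single bond.

The drawing leaves several things open. How many stages does the path have? Where in it does the transition state lie? How high is it? Where do the four bonds to hydrogen stand at the top, and where at the end?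

Some conventions are needed before any of this is taken up. Throughout, charges are IAO charges and bond orders are Wiberg bond orders in the IAO basis. Also, unless something else is named, an energy here is an electronic energy at B3LYP-D3(BJ)/def2-SVP in the gas phase, and a barrier is counted from the complex of the two partners.

The number of stages is the matter to settle at the outset, and the calculation finds that the path runs in one stage. Both hydrogen atoms therefore travel within the same step, and no intermediate stands between the complex and the products.

Where along this step does the top come? According to the calculation, the transition state comes at 50% of the stretch of the path in which the bonds change. Bond changes give a further way of placing it: judged by how far the bond changes have come, the transition state is central.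

The thing to look at there is each hydrogen atom between the atom it leaves and the atom it goes to, H1 between C1 and N6, H7 between O7 and N9. The calculation places the atoms like this: 50% into the stretch of the path in which the bonds change, the electronic energy at B3LYP-D3(BJ)/def2-SVP in the gas phase stands at 28.5 kcal/mol above the complex of the two partners; H1-N6 is 1.45 Å long (bond order 0.33), H7-N9 is 1.24 Å long (0.50), C1-H1 is 1.26 Å long (0.58), O7-H7 is 1.24 Å long (0.40).

What of the two bonds that share H7? The calculation finds that H7-N9 and O7-H7 are about equally far along at the transition state.

How high is the top? For the geometry's own method the calculation gives a barrier of 28.5 kcal/mol in electronic energy above the complex of the two partners at B3LYP-D3(BJ)/def2-SVP in the gas phase. On the same geometry the other method gives a barrier of 37.3 kcal/mol in electronic energy above the complex of the two partners at ωB97M-V/def2-TZVP//B3LYP-D3(BJ)/def2-SVP in the gas phase.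

Beyond the top, each bond to hydrogen has a mark of its own on the path. For the hydrogen atom that leaves carbon, C1-H1 is half changed at 55% of the stretch of the path in which the bonds change, and H1-N6 is half changed at 56% of that stretch. For the hydrogen atom that leaves oxygen, O7-H7 is half changed at 50% of that stretch, and H7-N9 is half changed at 50% of that stretch.

What remains is the product end of the stretch. The things to look at are the two new bonds from nitrogen to hydrogen, the distances that now separate H1 from C1 and H7 from O7, and the energy counted against the complex. In the calculation, 99% into the stretch of the path in which the bonds change, the electronic energy at B3LYP-D3(BJ)/def2-SVP in the gas phase stands at -6.4 kcal/mol above the complex of the two partners; H1-N6 is 1.03 Å long (bond order 0.88), H7-N9 is 1.03 Å long (0.85), C1-H1 is 1.96 Å long (0.04), O7-H7 is 1.72 Å long (0.07).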